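How high is the barrier of this step at each level of theory applied to one set of structures, and how far does each value lie from the value at the level at which those structures were optimised?

The step as drawn is `C[C:3](=[S:2])[O:9][c:5]1ccc(-c2ccncc2)cc1>>C[C:3]([S:2][c:5]1ccc(-c2ccncc2)cc1)=[O:9]`. On the left, C3 carries a methyl group, a double bond to S2 and a single bond to O9. O9 is also bonded to C5, a carbon of a benzene ring, and the ring carbon para to C5 carries a pyridine ring, joined through the ring carbon para to its nitrogen. On the right, the methyl group is still on C3, C5 is bonded to S2, and O9 is bonded to C3 alone. Reading the two sides against each other, C5-S2 forms and C5-O9 breaks. O9-C3 rises to a double bond, and C3-S2 drops to a single bond. No bond of the methyl group or of the pyridine ring is among these changes.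

As drawn, from left to right, this step is a 1,3 shift of an aryl group from oxygen to sulfur in O-aryl thiono compounds.

The saddle point and the minima on both sides were optimised at B3LYP-D3(BJ)/def2-SVP in the gas phase, and every other level here is a single point on those structures. What are the barrier and the reaction energy at the level of the optimisation? What do the single points give when only the basis set is changed? And what does M06-2X/6-311+G(d,p) give for the same saddle point?

Energies are given in electronic energy at B3LYP-D3(BJ)/def2-SVP in the gas phase and a barrier is counted from the reactant at its lowest located minimum, unless something else is named. The climb from the reactant to the saddle point comes out as a barrier of 41.1 kcal/mol in electronic energy above the reactant at its lowest located minimum at B3LYP-D3(BJ)/def2-SVP in the gas phase. The step as a whole comes with a reaction energy of -11.1 kcal/mol in electronic energy between the reactant and the product, each at its lowest located minimum at B3LYP-D3(BJ)/def2-SVP in the gas phase.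

Two of the remaining levels differ from the level of the optimisation in the basis set alone. The first of these single points gives a barrier of 40.7 kcal/mol in electronic energy above the reactant at its lowest located minimum at B3LYP-D3(BJ)/6-31G(d)//B3LYP-D3(BJ)/def2-SVP in the gas phase. From B3LYP-D3(BJ)/def2-SVP to B3LYP-D3(BJ)/6-31G(d)//B3LYP-D3(BJ)/def2-SVP the barrier, counted from the reactant at its lowest located minimum, moves by 0.4 kcal/mol: the two values count as about the same; both barriers are in electronic energy in the gas phase. For the end points, the same single-point level gives a reaction energy of -10.5 kcal/mol in electronic energy between the reactant and the product, each at its lowest located minimum at B3LYP-D3(BJ)/6-31G(d)//B3LYP-D3(BJ)/def2-SVP in the gas phase.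

The second of these single points gives a barrier of 39.2 kcal/mol in electronic energy above the reactant at its lowest located minimum at B3LYP-D3(BJ)/def2-TZVP//B3LYP-D3(BJ)/def2-SVP in the gas phase. From B3LYP-D3(BJ)/def2-SVP to B3LYP-D3(BJ)/def2-TZVP//B3LYP-D3(BJ)/def2-SVP the barrier, counted from the reactant at its lowest located minimum, falls by 1.9 kcal/mol; both barriers are in electronic energy in the gas phase. The end points here come with a reaction energy of -13.4 kcal/mol in electronic energy between the reactant and the product, each at its lowest located minimum at B3LYP-D3(BJ)/def2-TZVP//B3LYP-D3(BJ)/def2-SVP in the gas phase.

The last level has both another density functional and another basis set. Its single point on the saddle point gives a barrier of 45.3 kcal/mol in electronic energy above the reactant at its lowest located minimum at M06-2X/6-311+G(d,p)//B3LYP-D3(BJ)/def2-SVP in the gas phase. From B3LYP-D3(BJ)/def2-SVP to M06-2X/6-311+G(d,p)//B3LYP-D3(BJ)/def2-SVP the barrier, counted from the reactant at its lowest located minimum, rises by 4.2 kcal/mol; both barriers are in electronic energy in the gas phase. For the end points, this last single-point level gives a reaction energy of -10.8 kcal/mol in electronic energy between the reactant and the product, each at its lowest located minimum at M06-2X/6-311+G(d,p)//B3LYP-D3(BJ)/def2-SVP in the gas phase.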